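Reading `C[Si](C)(C)O[CH2:6][C:7](=O)[N:2]=[N+:4]=[N-:8]` as drawn: the carbonyl carbon C7 carries the oxygen, the azide nitrogen N2 and the methylene carbon C6. C6 in turn carries a silyloxy oxygen, and that oxygen carries the trimethylsilyl group. On the other side stand `C[Si](C)(C)O[CH2:6][N:2]=[C:7]=O` and `[N:4]#[N:8]`. Two bonds break, C6-C7 and N2-N4, and C6-N2 forms. C7-N2 rises to a double bond, and N4-N8 to a triple bond.

How hard should that be? The forecaster reasoned that the main cost would be loosening the nitrogen-nitrogen bond before the new carbon-nitrogen bond had developed. It expected the oxygen on C6 to donate a lone pair into the migrating carbon, and it reasoned that this would make C6 a better migrating group than a plain alkyl carbon. The silyl group was expected to be mostly a spectator. For the overall energy, the forecaster expected dinitrogen's strong triple bond and the stable isocyanate to dominate. It judged the new carbon-nitrogen bond to be of similar strength to the lost carbon-carbon bond, so the step should be exothermic.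

The level is ωB97M-V/def2-TZVP//B3LYP-D3(BJ)/def2-SVP in the gas phase and the energies are given in electronic energy, unless something else is named; a barrier is counted from the reactant at its lowest located minimum. The calculation gives the saddle point a 27.6 kcal/mol barrier in electronic energy above the reactant at its lowest located minimum at ωB97M-V/def2-TZVP//B3LYP-D3(BJ)/def2-SVP in the gas phase. For the height of the climb, the blind forecast of 26.0 kcal/mol for the barrier in electronic energy above the reactant at its lowest located minimum at ωB97M-V/def2-TZVP//B3LYP-D3(BJ)/def2-SVP in the gas phase lies 1.6 kcal/mol under the calculated value and counts as a hit. Across the whole step, the computed result is a reaction energy in electronic energy between the separate, relaxed molecules of the two sides at ωB97M-V/def2-TZVP//B3LYP-D3(BJ)/def2-SVP in the gas phase that comes to -56.2 kcal/mol. The blind forecast of -27.0 kcal/mol for the reaction energy in electronic energy between the separate, relaxed molecules of the two sides at ωB97M-V/def2-TZVP//B3LYP-D3(BJ)/def2-SVP in the gas phase lies 29.2 kcal/mol over the calculated value.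

Now the same saddle point in other kinds of energy. With the vibrational zero point added, it stands at a 25.0 kcal/mol barrier in electronic energy with zero-point energy above the reactant at its lowest located minimum at ωB97M-V/def2-TZVP//B3LYP-D3(BJ)/def2-SVP in the gas phase. Going from electronic energy to electronic energy with zero-point energy at B3LYP-D3(BJ)/def2-SVP in the gas phase lowers the barrier, counted from the reactant at its lowest located minimum, by 2.6 kcal/mol. The enthalpy version is a 25.4 kcal/mol barrier in enthalpy above the reactant at its lowest located minimum at ωB97M-V/def2-TZVP//B3LYP-D3(BJ)/def2-SVP in the gas phase. Going from electronic energy to enthalpy at B3LYP-D3(BJ)/def2-SVP in the gas phase lowers the barrier, counted from the reactant at its lowest located minimum, by 2.2 kcal/mol. The harmonic treatment gives a 24.6 kcal/mol barrier in free energy (harmonic, 1 atm) above the reactant at its lowest located minimum at ωB97M-V/def2-TZVP//B3LYP-D3(BJ)/def2-SVP in the gas phase. Going from electronic energy to free energy (harmonic, 1 atm) at B3LYP-D3(BJ)/def2-SVP in the gas phase lowers the barrier, counted from the reactant at its lowest located minimum, by 3.0 kcal/mol. Treating the low modes after Grimme gives a 24.7 kcal/mol barrier in free energy (low modes after Grimme, 1 atm) above the reactant at its lowest located minimum at ωB97M-V/def2-TZVP//B3LYP-D3(BJ)/def2-SVP in the gas phase.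

The standard state of a free energy for dissolved species is the fixed concentration at which each species is counted, in place of a fixed gas pressure. On that footing the harmonic figure is a 24.6 kcal/mol barrier in free energy (harmonic, 1 M) above the reactant at its lowest located minimum at ωB97M-V/def2-TZVP//B3LYP-D3(BJ)/def2-SVP in the gas phase. The Grimme figure is a 24.7 kcal/mol barrier in free energy (low modes after Grimme, 1 M) above the reactant at its lowest located minimum at ωB97M-V/def2-TZVP//B3LYP-D3(BJ)/def2-SVP in the gas phase.

Next, the same geometries with other methods. The barrier in electronic energy above the reactant at its lowest located minimum in the gas phase, always with the saddle point and the minima on both sides as optimised at B3LYP-D3(BJ)/def2-SVP, comes to 33.6 kcal/mol at B3LYP-D3(BJ)/def2-SVP, 28.8 kcal/mol at B3LYP-D3(BJ)/def2-TZVP, 33.9 kcal/mol at PBE0-D3(BJ)/def2-TZVP, 32.2 kcal/mol at ωB97X-D/def2-TZVP and 27.6 kcal/mol at ωB97M-V/def2-TZVP. Each one against the geometry's own level: set against B3LYP-D3(BJ)/def2-SVP, B3LYP-D3(BJ)/def2-TZVP//B3LYP-D3(BJ)/def2-SVP lowers the barrier, counted from the reactant at its lowest located minimum, by 4.9 kcal/mol, both in electronic energy in the gas phase. Set against B3LYP-D3(BJ)/def2-SVP, PBE0-D3(BJ)/def2-TZVP//B3LYP-D3(BJ)/def2-SVP moves the barrier, counted from the reactant at its lowest located minimum, by 0.3 kcal/mol, which counts as about the same, both in electronic energy in the gas phase. Set against B3LYP-D3(BJ)/def2-SVP, ωB97X-D/def2-TZVP//B3LYP-D3(BJ)/def2-SVP lowers the barrier, counted from the reactant at its lowest located minimum, by 1.4 kcal/mol, both in electronic energy in the gas phase.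

Solvent comes last. Going from the gas phase to a conductor-like polarizable continuum model of acetonitrile at B3LYP-D3(BJ)/def2-SVP, in electronic energy, moves the barrier, counted from the reactant at its lowest located minimum, by 0.3 kcal/mol, which counts as about the same, and going from the gas phase to the SMD (solvation model based on density) continuum model of acetonitrile at B3LYP-D3(BJ)/def2-SVP, in electronic energy, moves the barrier, counted from the reactant at its lowest located minimum, by 0.2 kcal/mol, which counts as about the same. Going from the gas phase to a conductor-like polarizable continuum model of toluene at B3LYP-D3(BJ)/def2-SVP, in electronic energy, moves the barrier, counted from the reactant at its lowest located minimum, by 0.2 kcal/mol, which counts as about the same, and going from the gas phase to the SMD (solvation model based on density) continuum model of toluene at B3LYP-D3(BJ)/def2-SVP, in electronic energy, moves the barrier, counted from the reactant at its lowest located minimum, by 0.2 kcal/mol, which counts as about the same.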